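A: What changes between the two sides of `C[S@+:5]([CH2-:9])[CH2:3][CH2:7]c1ccc(Cl)cc1>>C[S:5][CH3:9].Clc1ccc([CH:7]=[CH2:3])cc1`, and what does the count of molecules say about its reaction energy?

B: Start with the bonds: H7-C9 has to form, while H7-C7 and C3-S5 have to break. The step drawn here, read from left to right, is an alpha',beta elimination of a free sulfonium ylide over five centres, the ylide carbon taking the beta hydrogen, giving an alkene and a sulfide. The left side holds one molecule, the ylide. Its sulfur, S5, carries a formal positive charge and is a stereocentre as drawn, with a methyl group, C9 and C3 bonded to it. C9 is a methylene carbon with a formal negative charge, and it is the alpha' carbon of the class name. C3 is the alpha carbon, a methylene group joined to C7. C7 is the beta carbon, a benzylic position with two hydrogens, one of which is H7, and a para-chlorophenyl ring. The right side holds two neutral molecules. The first is dimethyl sulfide: the former H7 now stands on C9, so that carbon has become a methyl group. S5 has lost its formal charge, C9 has lost its own, and the stereocentre at sulfur is gone. The second is para-chlorostyrene. In it, C7-C3 rises to a double bond, C3 is a terminal methylene end, and C7 holds a single hydrogen. The chlorine stands para to C7 on the ring.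

Both reaction energies are taken between the separate, relaxed molecules of the two sides, the reactant side's energy being taken off the product side's; throughout this class one molecule becomes two; the geometries, the harmonic frequencies and the energies all come from one level, B3LYP-D3(BJ)/def2-SVP in the gas phase; each species counts as an ideal gas at 1 atm, 298.15 K. In electronic energy the reaction energy is -33.9 kcal/mol, in free energy -45.7 kcal/mol: this step's correction comes to -11.8 kcal/mol. -11.0 kcal/mol is the entropy term by itself: splitting one molecule into two trades vibration for translation and rotation; the remaining -0.8 kcal/mol of the correction comes from zero-point energy and thermal enthalpy. Over all 8,144 computed steps in which one molecule becomes two, whatever their class, none larger than 24 non-hydrogen atoms, the corrections have their median at -15.1 kcal/mol; -17.1 kcal/mol to -13.3 kcal/mol holds four in five; a step of an unknown class can go by this: take 15.1 kcal/mol off its electronic reaction energy, give or take 2.0 kcal/mol. The margin is too narrow for some kinds of splitting, though, which take off about 18 kcal/mol. -12.9 kcal/mol is the median correction of 50 counted steps of this one class; four in five of them lie from -13.6 kcal/mol to -11.8 kcal/mol; this step lies at the upper end of that range. The class's rule gives a further step's reaction energy in free energy as its electronic reaction energy less 12.9 kcal/mol, give or take 1.1 kcal/mol, as far as that range reaches from the median; it is the correction's spread that the margin measures: how accurate the reaction energy is at this level is another matter. This step by the coarser rule: -49.0 kcal/mol, against -45.7 kcal/mol from the calculation, a gap of 3.3 kcal/mol, outside that rule's margin of 2.0 kcal/mol. With the class known, -33.9 kcal/mol less 12.9 kcal/mol comes to -46.8 kcal/mol, which leaves 1.1 kcal/mol to the computed -45.7 kcal/mol, inside the class's margin of 1.1 kcal/mol; the nearer estimate is the class's.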